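`C=C/[CH:9]=[N+:5](/C)[CH2-:2].CC[C:4]#[CH:3]`

What do the two molecules on the left of this step become, and what does the change between the two sides come to?

The ring in which the bonds change holds five atoms, C9, N5, C2, C4 and C3, and the reaction as drawn is `C=C/[CH:9]=[N+:5](/C)[CH2-:2].CC[C:4]#[CH:3]>>C=C[C@H:9]1[N:5](C)[CH2:2][C:4](CC)=[CH:3]1`. As drawn, from left to right, this step is a 1,3-dipolar cycloaddition of an azomethine ylide to an alkyne.

On the left, the ylide `C=C/[CH:9]=[N+:5](\[CH2-:2])C` has its reacting atoms in a chain of three: C9 is double-bonded to N5, N5 bears the formal positive charge, and C2 bears the formal negative charge. A vinyl group and one hydrogen sit on C9, a methyl group sits on N5, and C2 is a methylene end. The alkyne `[CH:3]#[C:4]CC` has its triple bond between C3 and C4. C3 is the terminal carbon, with one hydrogen, and C4 bears an ethyl group.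

On the right stands one neutral molecule, `C=C[C@@H:9]1[CH:3]=[C:4](CC)[CH2:2][N:5]1C`, a five-membered ring with one nitrogen. Two bonds are new: C9-C3 and C2-C4. The vinyl-bearing carbon of the ylide is thereby joined to the hydrogen-bearing carbon of the alkyne, and the methylene end to the ethyl-bearing carbon. No bond is drawn as broken. C9-N5 drops to a single bond, and C3-C4 drops to a double bond. The drawing of the product has no formal charge on N5 or C2. C9 is a stereocentre there, drawn in one configuration.

Throughout this class two molecules become one; energies, geometries and harmonic frequencies alike come from B3LYP-D3(BJ)/def2-SVP, gas phase; both reaction energies are taken between the separate, relaxed molecules of the two sides, the reactant side's energy being taken off the product side's; free energies are for ideal gases at 298.15 K, each species at 1 atm. The correction of this step is +18.4 kcal/mol: its reaction energy is -76.8 kcal/mol in electronic energy and -58.4 kcal/mol in free energy. By itself the entropy term is +14.9 kcal/mol: of two molecules' translation and rotation only one molecule's is left in the product; the rest of the correction, +3.5 kcal/mol, is zero-point energy and thermal enthalpy. Taking every class together, over 22,021 computed steps in which two molecules become one, none larger than 28 non-hydrogen atoms, the median of the corrections is +18.1 kcal/mol and four in five fall between +16.1 kcal/mol and +19.7 kcal/mol; for a similar step of a class not counted here: add 18.1 kcal/mol to its electronic reaction energy; margin 2.0 kcal/mol. That count is mostly of cycloadditions, though, and a whole class of any kind can lie outside its margin, often at about 15 kcal/mol. In this one class 482 steps are counted: median correction +17.9 kcal/mol, four fifths of them between +16.3 kcal/mol and +19.5 kcal/mol; this step's own correction lies inside that range. To estimate the reaction energy in free energy of a further step of this class, add 17.9 kcal/mol to its electronic reaction energy and allow 1.6 kcal/mol, that range's farthest reach from its median; the margins told here describe the correction's spread, not the reaction energy's accuracy. The coarser rule, worked on this step, gives -58.7 kcal/mol where the calculation has -58.4 kcal/mol: 0.3 kcal/mol apart, inside the coarser rule's margin of 2.0 kcal/mol. By the class's rule the estimate is -76.8 kcal/mol plus 17.9 kcal/mol, or -58.9 kcal/mol: a gap of 0.5 kcal/mol to the computed -58.4 kcal/mol, inside that rule's margin of 1.6 kcal/mol; here the coarser rule comes nearer.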